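`CC(C)C(C)(C)[C:9]#[CH:5].C[S:7][OH:2]`

The bonds to be made and broken are C5-H2 and C9-S7, which form, and O2-H2, which breaks, in the reaction `CC(C)C(C)(C)[C:9]#[CH:5].C[S:7][OH:2]>>CC(C)C(C)(C)[C:9](=[CH2:5])[S@@:7](C)=[O:2]`. The step drawn here, read from left to right, is a syn addition of a sulfenic acid to an alkyne over five centres, giving the vinyl sulfoxide. The alkyne `[CH:5]#[C:9]C(C)(C)C(C)C` is terminal: C5 carries one hydrogen, and C9 is joined by the triple bond to C5 and by a single bond to a quaternary carbon. That quaternary carbon bears two methyl groups and an isopropyl group. The sulfenic acid `C[S:7][OH:2]` has a methyl group and O2 on S7, and O2 carries H2. H2 passes from O2 to the terminal carbon C5, and S7 bonds to the internal carbon C9. C5-C9 drops to a double bond. In the product `[CH2:5]=[C:9]([S@@:7](C)=[O:2])C(C)(C)C(C)C`, C5 is a methylene end bearing the former H2 and its original hydrogen. C9 bears S7 and the quaternary carbon, and S7 bears C9, its methyl group and O2, which is drawn doubly bonded to sulfur and carries no hydrogen. Both barriers are electronic energies in the gas phase, counted from the separated molecules, on geometries from B3LYP-D3(BJ)/def2-SVP. From B3LYP-D3(BJ)/def2-SVP to ωB97M-V/def2-TZVP this step's barrier goes from 7.1 kcal/mol to 13.7 kcal/mol: by +6.6 kcal/mol. Computed alike, 338 steps of its class show a median move of +6.1 kcal/mol; between +5.4 kcal/mol and +6.8 kcal/mol fall eight of ten moves: this step lies inside that span. The barrier at ωB97M-V/def2-TZVP of a next step computed alike is estimated by its barrier at B3LYP-D3(BJ)/def2-SVP with the class's median added, give or take 0.7 kcal/mol: eight of ten or more of the counted steps lay inside. By themselves this step's two barriers differ by 6.6 kcal/mol; the sum comes to 13.2 kcal/mol with the median, 0.5 kcal/mol away: within the allowance. The 338 steps counted include this step.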